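Student: How close can somebody come to this transition state who looks at the structures alone?

The forecaster had the drawn molecules, the bonds that change, the method and the medium. It had no energy, no length and no bond order. To fix the names, partner A is `[C-:4]#[O+:3]`, which bears O3 and C4, and partner B is `CN[CH:8]([CH3:1])[NH:5]C`, which bears C1, H1, N5 and C8. As drawn, C4-H1 and C4-N5 form, while H1-C1 and N5-C8 break. Both new bonds end on the same carbon, C4. The two products are `C=CNC` and `C[NH:5][CH:4]=[O:3]`. Five of the six named atoms make up the ring at the saddle point, and O3 stands outside it.

From this the forecaster reasoned toward a barrier. It thought that the hydrogen would have to come off an unactivated methyl group, with only the emerging double bond to compensate. The forecaster judged C4 a poor partner for the nitrogen as well as for the hydrogen. It reasoned that the remaining methylamino group and the methyl on N5 would only trim the cost. On the geometry, the forecaster assumed that N5-C8 would be the weakest of the bonds involved and should therefore stretch ahead of the others. It expected the new bond C4-H1 to be under way by then, since in the forecaster's view the hydrogen transfer would have to advance for C4 to fill its valences. The forecaster expected a reaction energy close to neutral, and it concluded that the saddle point should lie centrally on the path.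

Now to the calculation, starting with the two lengths. The bond that leaves the aminal carbon starts with N5-C8 at 1.46 Å at the reactant end of the path, and the optimised saddle point has N5-C8 at 2.24 Å at the transition state. For this distance, the forecast of 1.95 Å for N5-C8 came out 0.29 Å too short. The hydrogen is the next thing to look at. The same structure shows C4-H1 at 1.76 Å, while its old bond stands as H1-C1 at 1.19 Å. The forecast of 1.35 Å for C4-H1 came out 0.41 Å too short.

Lengths alone leave open how much bonding has changed. A word on definitions: charges are IAO charges and bond orders are Wiberg bond orders in the IAO basis, at B3LYP-D3(BJ)/def2-SVP. By that count N5-C8 has made 71% of its change in bond order at the transition state, and C4-N5 has made 70% of its change in bond order. For the hydrogen pair, H1-C1 has made 29% of its change in bond order, and C4-H1 has made 25% of its change in bond order. As for the sequence, along the path N5-C8 changes before H1-C1, and along the path H1-C1 and C4-H1 change together. Over the four, on average the four forming and breaking bonds stand at 49% of their change in bond order at the transition state. Concerning the place of the saddle point on the path, the blind forecast that the transition state would be central holds: the saddle point is central.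

That leaves the height of the climb. The convention comes once: barriers are counted from the complex of the two partners; unless something else is named they are given in electronic energy, in the gas phase, at ωB97M-V/def2-TZVP//B3LYP-D3(BJ)/def2-SVP. The two ends of the path are separated by a reaction energy of -3.5 kcal/mol in electronic energy between the minima at the two ends of the path at ωB97M-V/def2-TZVP//B3LYP-D3(BJ)/def2-SVP in the gas phase. Between them the calculation finds a barrier of 67.2 kcal/mol in electronic energy above the complex of the two partners at ωB97M-V/def2-TZVP//B3LYP-D3(BJ)/def2-SVP in the gas phase. Here the blind forecast of 48.0 kcal/mol for the barrier in electronic energy above the complex of the two partners at ωB97M-V/def2-TZVP//B3LYP-D3(BJ)/def2-SVP in the gas phase came out 19.2 kcal/mol too low.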